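In `C[c:2]1[n:1][cH:11][cH:7][n:10][n:8]1`, C2 carries a methyl group and C7 a hydrogen atom; C2 stands between N1 and N8, and C7 stands between C11 and N10. In the alkene `[CH2:5]=[C:9](C)C(F)(F)F`, C9 carries a methyl group and a trifluoromethyl group, and C5 is a methylene end, joined to C9 by the double bond. The ring of `C[c:2]1[n:1][cH:11][cH:7][n:10][n:8]1` has six atoms, three of them nitrogen. C2 and C7 lie opposite each other in it, with one path round the ring running through N1 and C11 and the other through N8 and N10.

Two bonds form in this step. C2-C9 joins the two carbons that each carry a methyl group, and C7-C5 joins the ring carbon bearing hydrogen to the methylene end. In the product `C[C@@:2]12[N:1]=[CH:11][C@@H:7]([CH2:5][C@@:9]1(C)C(F)(F)F)[N:10]=[N:8]2`, C2 and C7 are linked by three bridges of two atoms each: N1 and C11, N8 and N10, C9 and C5. As drawn, C9-C5 drops to a single bond, and C2-N8, N10-C7, C2-N1 and C11-C7 each drop to a single bond. N8-N10 rises to a double bond, and N1-C11 rises to a double bond.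

Several things remain open. How high is the barrier? Where on the path does the transition state lie? Do the two new bonds change together or one after the other? Does the path pass through an intermediate?

For what comes next, energies are given in electronic energy at B3LYP-D3(BJ)/def2-SVP in the gas phase, unless something else is named, and a barrier is counted from the complex of the two partners. Along the path, the bond orders are of Wiberg's kind, in the IAO basis and the charges are IAO charges. At the reactant end, the atoms to watch are the pair C2 and C9 and the pair C7 and C5. 2% into the stretch of the path in which the bonds change, the electronic energy at B3LYP-D3(BJ)/def2-SVP in the gas phase stands at 12.3 kcal/mol above the complex of the two partners; C2-C9 is 2.76 Å long (bond order 0.04), C7-C5 is 2.54 Å long (0.06).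

The next place to look is the top of the climb. The calculation finds for this step a barrier in electronic energy above the complex of the two partners at B3LYP-D3(BJ)/def2-SVP in the gas phase that comes to 26.5 kcal/mol. Beside it stands a barrier in electronic energy above the complex of the two partners at ωB97M-V/def2-TZVP//B3LYP-D3(BJ)/def2-SVP in the gas phase that comes to 29.5 kcal/mol. As for its place, the transition state comes at 50% of the stretch of the path in which the bonds change, and judged by how far the bond changes have come, the transition state is central.

For the sequence of the two new bonds, C2-C9 reaches half of its change at 61% of the stretch of the path in which the bonds change, and C7-C5 reaches half of its change at 50% of that stretch. As to an intermediate, the path runs in one stage.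

Then the view turns to the product end and to the same four atoms, C2, C9, C7 and C5. 97% into the stretch of the path in which the bonds change, the electronic energy at B3LYP-D3(BJ)/def2-SVP in the gas phase stands at 3.8 kcal/mol above the complex of the two partners; C2-C9 is 1.80 Å long (bond order 0.82), C7-C5 is 1.58 Å long (0.93).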